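`C[O:5][C:4](C)(C)[CH2:8][C:6]#N`

Four atoms make up the ring in which everything changes at the saddle point: C4, O5, C6 and C8. Before any energy is quoted, it is worth asking what this ring has to do. The reactant is `C[O:5][C:4](C)(C)[CH2:8][C:6]#N`. In it the methoxy oxygen O5 is bonded to the quaternary carbon C4, C4 is bonded to the methylene carbon C8, and C8 bears the cyano carbon C6. The products are `C[C:4](C)=[CH2:8]` and `C[O:5][C:6]#N`. Reading one side against the other, O5-C6 forms, C8-C6 breaks and C4-O5 breaks, while C4-C8 rises to a double bond. The methoxy group and the cyano group end up joined to each other, and the carbon skeleton that held them leaves as an alkene.

The saddle point and the minima on both sides of it were optimised at B3LYP-D3(BJ)/def2-SVP; every other level enters as a single point on those structures. What has to be known, then? How high is the barrier of this step, and how much does the answer depend on the level that is asked?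

A convention is needed before that can be answered: energies are given in electronic energy at B3LYP-D3(BJ)/def2-SVP in the gas phase, unless something else is named, and a barrier is counted from the minimum at the reactant end of the path.

The sceptic's first check is the level that shares the basis set of the optimisation. What does going there do to the barrier? The calculation finds that in electronic energy in the gas phase, the change from B3LYP-D3(BJ)/def2-SVP to B3LYP/def2-SVP//B3LYP-D3(BJ)/def2-SVP moves the barrier, counted from the minimum at the reactant end of the path, by 0.6 kcal/mol, which counts as about the same. The second check goes to the remaining level. There, in electronic energy in the gas phase, the change from B3LYP-D3(BJ)/def2-SVP to ωB97M-V/def2-TZVP//B3LYP-D3(BJ)/def2-SVP raises the barrier, counted from the minimum at the reactant end of the path, by 7.7 kcal/mol.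

With the shifts stated, which number belongs to which level? For the ring of C4, O5, C6 and C8, with the saddle point and the minima on both sides kept as optimised at B3LYP-D3(BJ)/def2-SVP, the barrier in electronic energy above the minimum at the reactant end of the path in the gas phase comes to 68.3 kcal/mol at B3LYP-D3(BJ)/def2-SVP, 67.7 kcal/mol at B3LYP/def2-SVP and 76.0 kcal/mol at ωB97M-V/def2-TZVP.

One question is still open: where do the two fragments lie in energy relative to the starting nitrile? The geometry's own level yields a reaction energy of 27.0 kcal/mol in electronic energy between the minima at the two ends of the path at B3LYP-D3(BJ)/def2-SVP in the gas phase. The single points on the same end minima come next, with a reaction energy of 25.1 kcal/mol in electronic energy between the minima at the two ends of the path at B3LYP/def2-SVP//B3LYP-D3(BJ)/def2-SVP in the gas phase. The remaining level returns a reaction energy of 29.4 kcal/mol in electronic energy between the minima at the two ends of the path at ωB97M-V/def2-TZVP//B3LYP-D3(BJ)/def2-SVP in the gas phase.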